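Start with what sits on the ring. The four-membered carbocycle of `C[Si](C)(C)C[C@@H:1]1[C:8](=O)[CH:9]=[C:5]1Cl` has a chlorine on C5 and a hydrogen on C9, and those two carbons share the ring double bond. C1 carries a hydrogen and a trimethylsilylmethyl group, and it stands right next to the carbonyl carbon C8.

The step as drawn is `C[Si](C)(C)C[C@@H:1]1[C:8](=O)[CH:9]=[C:5]1Cl>>C[Si](C)(C)C/[CH:1]=[C:5](/Cl)[CH:9]=[C:8]=O`.

As drawn, from left to right, this step is an electrocyclic ring opening of a cyclobutenone to a vinylketene.

Reading the two sides against each other, C8-C1 breaks and the ring is gone. C5-C1 rises to a double bond, C9-C5 drops to a single bond, and C8-C9 rises to a double bond. The chlorine stays on C5 and the silicon group stays one carbon away from C1.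

For anyone planning around this ring, the question is the height of the saddle point on the way there. A barrier in a paper is always a barrier at some level, so how far does this one differ from level to level? The saddle point and the minima on both sides were optimised at B3LYP-D3(BJ)/def2-SVP, and each other level is a single point on those geometries.

The level here is B3LYP-D3(BJ)/def2-SVP in the gas phase and the kind of energy electronic energy, save where another is named; a barrier is measured from the reactant at its lowest located minimum.

Take the first single point: in electronic energy in the gas phase, the change from B3LYP-D3(BJ)/def2-SVP to M06-2X/6-31G(d)//B3LYP-D3(BJ)/def2-SVP raises the barrier, counted from the reactant at its lowest located minimum, by 4.5 kcal/mol. Keeping that functional and taking its next basis set, in electronic energy in the gas phase, the change from B3LYP-D3(BJ)/def2-SVP to M06-2X/def2-TZVP//B3LYP-D3(BJ)/def2-SVP raises the barrier, counted from the reactant at its lowest located minimum, by 2.7 kcal/mol. A second functional comes in now, and in electronic energy in the gas phase, the change from B3LYP-D3(BJ)/def2-SVP to ωB97X-D/6-311+G(d,p)//B3LYP-D3(BJ)/def2-SVP raises the barrier, counted from the reactant at its lowest located minimum, by 3.9 kcal/mol. On its next basis set, in electronic energy in the gas phase, the change from B3LYP-D3(BJ)/def2-SVP to ωB97X-D/def2-SVP//B3LYP-D3(BJ)/def2-SVP raises the barrier, counted from the reactant at its lowest located minimum, by 5.6 kcal/mol. On its third, in electronic energy in the gas phase, the change from B3LYP-D3(BJ)/def2-SVP to ωB97X-D/def2-TZVP//B3LYP-D3(BJ)/def2-SVP raises the barrier, counted from the reactant at its lowest located minimum, by 3.8 kcal/mol.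

What, then, are the barriers themselves? With the saddle point and the minima on both sides kept as optimised at B3LYP-D3(BJ)/def2-SVP, the barrier in electronic energy above the reactant at its lowest located minimum in the gas phase comes to 27.2 kcal/mol at B3LYP-D3(BJ)/def2-SVP, 31.7 kcal/mol at M06-2X/6-31G(d), 29.9 kcal/mol at M06-2X/def2-TZVP, 31.1 kcal/mol at ωB97X-D/6-311+G(d,p), 32.8 kcal/mol at ωB97X-D/def2-SVP and 31.0 kcal/mol at ωB97X-D/def2-TZVP.

Now the other end of the step, the open chain against the ring, in the same order of levels. The calculation has a -2.5 kcal/mol reaction energy between the reactant and the product, each at its lowest located minimum, in electronic energy at B3LYP-D3(BJ)/def2-SVP in the gas phase. The single points then give a 0.2 kcal/mol reaction energy between the reactant and the product, each at its lowest located minimum, in electronic energy at M06-2X/6-31G(d)//B3LYP-D3(BJ)/def2-SVP in the gas phase and a -3.0 kcal/mol reaction energy between the reactant and the product, each at its lowest located minimum, in electronic energy at M06-2X/def2-TZVP//B3LYP-D3(BJ)/def2-SVP in the gas phase. Next come a 0.1 kcal/mol reaction energy between the reactant and the product, each at its lowest located minimum, in electronic energy at ωB97X-D/6-311+G(d,p)//B3LYP-D3(BJ)/def2-SVP in the gas phase and a 2.1 kcal/mol reaction energy between the reactant and the product, each at its lowest located minimum, in electronic energy at ωB97X-D/def2-SVP//B3LYP-D3(BJ)/def2-SVP in the gas phase. The final entry is a -0.4 kcal/mol reaction energy between the reactant and the product, each at its lowest located minimum, in electronic energy at ωB97X-D/def2-TZVP//B3LYP-D3(BJ)/def2-SVP in the gas phase.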